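The bonds to be made in `C=C[N:3]=[N+:1]=[N-:6].CC(C)OC[C:8]#[CH:7]>>C=C[n:3]1[n:1][n:6][cH:7][c:8]1COC(C)C` are N3-C8 and N6-C7, and the drawing marks no bond as broken. N3 carries the vinyl group, C7 carries a hydrogen, and C8 carries the methylene group that links to the isopropoxy group. With both new bonds in place, N3, N1, N6, C7 and C8 make up a five-membered ring. The step drawn here, read from left to right, is a 1,3-dipolar cycloaddition of an azide to an alkyne.

The saddle point of this step and the minima on both sides were optimised at B3LYP-D3(BJ)/def2-SVP in the gas phase, and every other level here is a single point on those geometries. How high is the barrier at the level of the geometry? What does each of the other levels give for this one saddle point? How far does each of those numbers stand from the geometry's own?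

Here the level is B3LYP-D3(BJ)/def2-SVP in the gas phase, energies are told in electronic energy and a barrier is measured from the separated molecules, save where something else is named. On this footing the step has a 10.4 kcal/mol barrier in electronic energy above the separated molecules at B3LYP-D3(BJ)/def2-SVP in the gas phase. A single point on the optimised structures gives a 17.9 kcal/mol barrier in electronic energy above the separated molecules at B3LYP/def2-SVP//B3LYP-D3(BJ)/def2-SVP in the gas phase. Another functional and another basis set bring a 17.7 kcal/mol barrier in electronic energy above the separated molecules at M06-2X/6-311+G(d,p)//B3LYP-D3(BJ)/def2-SVP in the gas phase. A third functional on that basis set gives a 17.5 kcal/mol barrier in electronic energy above the separated molecules at ωB97X-D/6-311+G(d,p)//B3LYP-D3(BJ)/def2-SVP in the gas phase. The next level keeps that functional and changes the basis set, with a 19.9 kcal/mol barrier in electronic energy above the separated molecules at ωB97X-D/def2-TZVP//B3LYP-D3(BJ)/def2-SVP in the gas phase.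

Now the two ends of the step, taken through the levels in the same order. The geometry's own level gives a reaction energy of -75.1 kcal/mol in electronic energy between the separate, relaxed molecules of the two sides at B3LYP-D3(BJ)/def2-SVP in the gas phase. The single points then supply a reaction energy of -68.0 kcal/mol in electronic energy between the separate, relaxed molecules of the two sides at B3LYP/def2-SVP//B3LYP-D3(BJ)/def2-SVP in the gas phase. Next in the row stands a reaction energy of -73.4 kcal/mol in electronic energy between the separate, relaxed molecules of the two sides at M06-2X/6-311+G(d,p)//B3LYP-D3(BJ)/def2-SVP in the gas phase. After it comes a reaction energy of -75.4 kcal/mol in electronic energy between the separate, relaxed molecules of the two sides at ωB97X-D/6-311+G(d,p)//B3LYP-D3(BJ)/def2-SVP in the gas phase. The row closes with a reaction energy of -73.2 kcal/mol in electronic energy between the separate, relaxed molecules of the two sides at ωB97X-D/def2-TZVP//B3LYP-D3(BJ)/def2-SVP in the gas phase.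

What separates each barrier from that of the geometry's own level? The term that sets B3LYP-D3(BJ)/def2-SVP apart from B3LYP/def2-SVP comes up here: at B3LYP-D3(BJ)/def2-SVP, in electronic energy, the D3(BJ) dispersion term lowers the barrier, counted from the separated molecules, by 7.5 kcal/mol. Turning to the second functional, set against B3LYP-D3(BJ)/def2-SVP, M06-2X/6-311+G(d,p)//B3LYP-D3(BJ)/def2-SVP raises the barrier, counted from the separated molecules, by 7.3 kcal/mol; both barriers are in electronic energy in the gas phase. With the third functional on that basis set, set against B3LYP-D3(BJ)/def2-SVP, ωB97X-D/6-311+G(d,p)//B3LYP-D3(BJ)/def2-SVP raises the barrier, counted from the separated molecules, by 7.1 kcal/mol; both barriers are in electronic energy in the gas phase. Finally, on the other basis set, set against B3LYP-D3(BJ)/def2-SVP, ωB97X-D/def2-TZVP//B3LYP-D3(BJ)/def2-SVP raises the barrier, counted from the separated molecules, by 9.5 kcal/mol; both barriers are in electronic energy in the gas phase.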